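What do the drawings fix before any calculation? In `CC(=O)N[CH2:1][CH2:4][Se@@:2](C)=[O:3]>>CC(=O)N[CH:1]=[CH2:4].C[Se:2][OH:3]` an acetamido group sits on C1 through its nitrogen, and in `C[Se@@:2](=[O:3])[CH2:4][CH2:1]c1ccc(Br)cc1>>C[Se:2][OH:3].Brc1ccc([CH:1]=[CH2:4])cc1` a 4-bromophenyl ring sits on C1 in the same place. C1 bears H1 and is bonded to C4, and C4 bears Se2, which carries O3 and a methyl group. Which bonds must change? H1-O3 forms, H1-C1 breaks, C4-Se2 breaks, Se2-O3 drops to a single bond, and C1-C4 rises to a double bond. The varied group stands on C1, an atom that loses its bond to H1.

What might that group do to the barrier? The forecaster reasoned that C1 would take on negative character at the transition state. It expected the aryl ring to spread that charge and to conjugate with the forming double bond. It expected the para bromine to help the spreading a little further. The forecaster argued that the lone pair of the acetamido nitrogen would repel the charge on C1. It reasoned that the amide hydrogen would make a contact with O3 in the reactant, and that this contact would lower the starting point of the acetamido member. The forecaster expected conjugation in the finished product to give that member some relief. It concluded that the 4-bromophenyl member should have the lower barrier by a definite gap.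

What follows is electronic energy at ωB97M-V/def2-TZVP on geometries from B3LYP-D3(BJ)/def2-SVP in the gas phase wherever nothing else is named, with each barrier counted from the reactant at its lowest located minimum. The blind forecast that the 4-bromophenyl member would have the lower barrier holds: the barrier in electronic energy above the reactant at its lowest located minimum at ωB97M-V/def2-TZVP//B3LYP-D3(BJ)/def2-SVP in the gas phase for the acetamido member, 30.0 kcal/mol, is higher than that for the 4-bromophenyl member, 24.7 kcal/mol. On the size of the gap, the blind forecast of 2.0 kcal/mol for the gap by which the 4-bromophenyl member would lie below the other, both barriers taken in electronic energy above the reactant at its lowest located minimum at ωB97M-V/def2-TZVP//B3LYP-D3(BJ)/def2-SVP in the gas phase, came out 3.3 kcal/mol too small. In the calculation, the barrier in electronic energy above the reactant at its lowest located minimum at ωB97M-V/def2-TZVP//B3LYP-D3(BJ)/def2-SVP in the gas phase of the 4-bromophenyl member lies 5.3 kcal/mol below that of the acetamido member.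

What has to be known next is what each transition state looks like. By bond order is meant the Wiberg bond order in the IAO basis, by charge the IAO charge, at B3LYP-D3(BJ)/def2-SVP. The group stands on C1. The bond to ask about next is H1-C1. Does H1 leave C1 at the pace at which it reaches O3? At the transition state of the acetamido member, H1-C1 and H1-O3 are about equally far along, and H1-C1 and H1-O3 are about equally far along at the transition state of the 4-bromophenyl member. And the position along the path? The transition state is central in both members. What of the overall progress and the remaining reacting atoms? The two members are about the same in the mean share of their change in bond order that the three forming and breaking bonds have made, the charge on H1, the charge on C4 and the charge on O3, all at the transition state. How evenly do the bonds change? The acetamido member has a synchronicity of 0.96 at the transition state of the acetamido member, and the 4-bromophenyl member has a synchronicity of 0.91 at the transition state of the 4-bromophenyl member. Where does the step end? The reaction energy in electronic energy between the separate, relaxed molecules of the two sides at ωB97M-V/def2-TZVP//B3LYP-D3(BJ)/def2-SVP in the gas phase for the 4-bromophenyl member, 1.9 kcal/mol, is higher than that for the acetamido member, 0.6 kcal/mol.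

What charge does C1 carry, the atom that bears the group? The charge on C1 at the transition state of the acetamido member, -0.19 e, is more positive than that at the transition state of the 4-bromophenyl member, -0.29 e. What of Se2, the atom that parts from C4? The charge on Se2 at the transition state of the acetamido member, 0.73 e, is more negative than that at the transition state of the 4-bromophenyl member, 0.77 e. Does the charge on Se2 at the transition state go along with the barrier here?
In this pair the lower barrier in electronic energy above the reactant at its lowest located minimum at ωB97M-V/def2-TZVP//B3LYP-D3(BJ)/def2-SVP in the gas phase goes with the more positive charge on Se2 at the transition state.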